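Exam question: for the step `COc1ccccc1[C:2]#[N+:6][CH-:9][C:1](C(F)(F)F)=[CH2:5]>>COc1ccccc1[C:2]1=[N:6][CH:9]=[C:1](C(F)(F)F)[CH2:5]1`, which bonds change, how far have they come at the transition state, and how high is the barrier?

C2 carries a phenyl ring with a methoxy group in the ortho position, and a triple bond joins C2 to N6, which bears the formal positive charge. N6 is bonded to C9, a carbon with one hydrogen and the formal negative charge. C9 is attached to C1, which carries the trifluoromethyl group and a double bond to the methylene end, C5.

The step drawn here, read from left to right, is a 1,5-electrocyclisation of a C-vinyl nitrile ylide.

One bond forms, C2-C5, and it closes a five-membered ring of C2, N6, C9, C1 and C5. C1-C5 drops to a single bond, and C9-C1 rises to a double bond. C2-N6 is drawn triple on the left and double on the right, and both formal charges are gone in the product.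

In what follows, by bond order is meant the Wiberg bond order in the IAO basis, by charge the IAO charge, at B3LYP-D3(BJ)/def2-SVP. How long is the forming bond at the transition state, and how far has it come? The optimised saddle point, with a single imaginary frequency of 376i cm-1, has C2-C5 at 2.45 Å at the transition state. The new bond shows a C2-C5 bond order of 0.32, and C2-C5 has made 24% of its change in bond order.

What of the bonds already present in the chain? On the nitrogen side, the calculation has a C2-N6 bond order of 1.87 and a C9-N6 bond order of 1.40. On the carbon side stand a C1-C5 bond order of 1.54 and a C9-C1 bond order of 1.30.

Where between reactant and product does this structure lie? This is an early transition state. Do the bond changes run as a single stretch along the path? Along the path the bonds change in one stage.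

Which charges do the two atoms of the new bond carry on the way in? The reactant has C2 with a charge of -0.02 e at the reactant end of the path and C5 with a charge of -0.31 e. Beside these stand C2 with a charge of 0.06 e at the transition state and C5 with a charge of -0.32 e.

How high is the climb, and where does the step end? For the energies, the setting, unless another is named: electronic energy with zero-point energy, ωB97M-V/def2-TZVP//B3LYP-D3(BJ)/def2-SVP, the gas phase, with a barrier measured from the minimum at the reactant end of the path. The climb comes out as a barrier of 11.0 kcal/mol at ωB97M-V/def2-TZVP//B3LYP-D3(BJ)/def2-SVP in the gas phase, in electronic energy with zero-point energy, above the minimum at the reactant end of the path. The step ends with a -49.0 kcal/mol reaction energy at ωB97M-V/def2-TZVP//B3LYP-D3(BJ)/def2-SVP in the gas phase, in electronic energy with zero-point energy, between the minima at the two ends of the path.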